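`C/[CH:9]=[CH:7]/[CH:5]=[CH2:4].C=C[CH:2]=[O:8]>>C=C[C@H:2]1[CH2:4][CH:5]=[CH:7][C@H:9](C)[O:8]1`

`CC(=O)/[CH:9]=[CH:7]/[CH:5]=[CH2:4].C=C[CH:2]=[O:8]>>C=C[C@@H:2]1[CH2:4][CH:5]=[CH:7][C@@H:9](C(C)=O)[O:8]1`

The two reactions drawn here belong to one class: read from left to right, each is a hetero-Diels-Alder reaction of a diene with a heterodienophile.

Same in both: the heterodienophile is acrolein, which reacts through its carbonyl, C2 and O8, while its vinyl group on C2 stays untouched. The methyl member and the acetyl member also share the diene's four-carbon chain, C9, C7, C5 and C4, with C4 as the bare methylene end. Two bonds form, C4-C2 and C9-O8, and they close a ring of six atoms: O8, C2, C4, C5, C7, C9. No bond breaks outright. The double bonds shift instead: C2-O8 drops to a single bond, C4-C5 drops to a single bond, C7-C9 drops to a single bond, and C5-C7 rises to a double bond. The one difference is the group on C9: a methyl group in the methyl member, an acetyl group in the acetyl member. C9 is itself a reacting atom, the one that takes the new bond to O8, and the varied group sits directly on it. The acetyl carbonyl stays untouched in the drawing. Each product is a cyclic ether with O8 flanked by C2, carrying the vinyl group, and C9, carrying the varied group.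

The kind of energy and the level stay the same throughout: electronic energy, at B3LYP-D3(BJ)/def2-SVP; no structure is optimised anew in the solvent model: the geometries are the gas-phase ones; gaps of 1.0 kcal/mol or less are left uncalled; the two barriers have the same kind of zero: the separated molecules.

For the methyl member the barrier in the gas phase is 20.5 kcal/mol, for the acetyl member it is 23.8 kcal/mol: the methyl member has the lower barrier, by 3.3 kcal/mol.

In a conductor-like polarizable continuum model of toluene the barrier is 21.3 kcal/mol for the methyl member and 25.2 kcal/mol for the acetyl member: the methyl member has the lower barrier, by 3.9 kcal/mol.

Set against the gas phase, the conductor-like model of toluene moves the methyl member's barrier by +0.8 kcal/mol and the acetyl member's by +1.4 kcal/mol; the gap between the two, counted as the acetyl member's barrier less the methyl member's, changes from +3.3 kcal/mol to +3.9 kcal/mol, by 0.6 kcal/mol.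

For the 507 pairs counted in this class, which 515 reactions make up, the sizes of the moves have these medians: 0.5 kcal/mol for a barrier, 0.3 kcal/mol for a gap; for eight of ten gaps the move is 0.7 kcal/mol or less; 355 of the pairs have a gap that is called in the gas phase: in the conductor-like model of toluene the order is kept in 337 of these, turned round in none and too close to call in 18; the count takes in this pair too.

With a further pair of the class in view, the gap in the gas phase stands for the gap in the conductor-like model of toluene, give or take 0.7 kcal/mol in eight cases of ten; against a gap's 0.3 kcal/mol, a barrier's own median move is 0.5 kcal/mol: more, but not twice as much; what is counted is what the change of medium does to a pair's gap, not the error of the continuum model.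

This pair's own move of the gap, 0.6 kcal/mol, lies within the 0.7 kcal/mol that covers eight cases of ten; the methyl member has the lower barrier in the gas phase and in the conductor-like model of toluene alike: the order holds.

How often such an estimate holds was counted on some computed cases of the class; for further cases it may hold less often.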